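`CO[C:11]1=[CH:8][C@@H:7]2[O:6][C:10](=O)[C@H:1]1[C:2](C(F)(F)F)=[C:5]2C>>CO[c:11]1[cH:8][cH:7][c:5](C)[c:2](C(F)(F)F)[cH:1]1.O=[C:10]=[O:6]`

`CO[C:11]1=[CH:8][C@H:7]2[O:6][C:10](=O)[C@@H:1]1[C:2](OC)=[C:5]2C>>CO[c:11]1[cH:8][cH:7][c:5](C)[c:2](OC)[cH:1]1.O=[C:10]=[O:6]`

As drawn, from left to right, either reaction is a retro-Diels-Alder loss of carbon dioxide from the bicyclic adduct of a 2-pyrone and an alkyne.

The trifluoromethyl member and the methoxy member share one bicyclic skeleton of three six-membered rings that meet at two bridgehead carbons. These bridgeheads are C1 and C7, and each carries one hydrogen. Three bridges of two atoms join them: O6 and C10, a lactone bridge in which C10 also bears a carbonyl oxygen; C11 and C8, drawn with a double bond, with a methoxy group on C11; and C2 and C5, also drawn with a double bond, with a methyl group on C5. In both reactions two bonds break, C1-C10 and C7-O6, and no bond forms between atoms that were unconnected. O6-C10 rises to a double bond, and this unit leaves with the carbonyl oxygen as carbon dioxide. The six carbons C1, C2, C5, C7, C8 and C11 stay in one ring, which ends as a benzene ring. The one group that is changed stands on C2: a trifluoromethyl group in the trifluoromethyl member, a methoxy group in the methoxy member. C2 is an end of neither breaking bond. It is bonded directly to C1, an end of C1-C10, and C5 lies between it and C7. Besides carbon dioxide, each reaction gives a benzene ring with the methoxy group on C11, the methyl group on C5, the varied group on C2, and hydrogen on C1, C7 and C8.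

Which barrier is the lower is said only for gaps over 1.0 kcal/mol; the zero of both barriers is the reactant at its lowest located minimum; every barrier below is an electronic energy at B3LYP-D3(BJ)/def2-SVP; each structure is the one optimised in the gas phase, with the solvent model added by a single-point calculation.

In the gas phase the calculation gives 16.1 kcal/mol for the trifluoromethyl member and 9.8 kcal/mol for the methoxy member, a gap of 6.3 kcal/mol with the methoxy member as the lower.

In a conductor-like polarizable continuum model of acetonitrile one finds a barrier of 14.9 kcal/mol for the trifluoromethyl member and of 7.9 kcal/mol for the methoxy member: the two lie 7.0 kcal/mol apart, and the methoxy member has the lower barrier.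

Going from the gas phase to the conductor-like model of acetonitrile, the barrier of the trifluoromethyl member moves by -1.2 kcal/mol, that of the methoxy member by -1.9 kcal/mol; the methoxy member's barrier less the trifluoromethyl member's makes a gap of -6.3 kcal/mol before the change and of -7.0 kcal/mol after, a move of 0.7 kcal/mol.

Among 329 counted pairs that 247 reactions of the class form, a gap moves by 0.4 kcal/mol in the median where a barrier moves by 1.0 kcal/mol (sizes alone), and by 0.7 kcal/mol or less in eight pairs of ten; of the 129 pairs with a called gap in the gas phase the order is the same in the conductor-like model of acetonitrile for 109, the other way round for none and too close to call for 20; the class's count takes in this pair too.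

Where a further pair of the class comes in, the gap in the gas phase carries over to the conductor-like model of acetonitrile as it is, within 0.7 kcal/mol in eight cases of ten; a barrier by itself moves by 1.0 kcal/mol in the median, at least twice as far as a gap (0.4 kcal/mol); the 0.7 kcal/mol comes from the spread of the gaps' moves and says nothing of the error of the continuum model.

The gap of this pair moves by 0.7 kcal/mol, which lies within the 0.7 kcal/mol that covers eight cases of ten; the order of the two holds, with the methoxy member the lower in the gas phase as in the conductor-like model of acetonitrile.

How often such an estimate holds was counted on some computed cases of the class; for further cases it may hold less often.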